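Student: From the drawn structures alone, how high would you put the barrier for the step in which `C[C@H]1C=CNC1=O` gives up dihydrogen, and what does the saddle point look like?

Tutor: Let me begin with what a forecaster thought on seeing only the structures. The forecaster pictured the carbon-bound and the nitrogen-bound hydrogen leaving as a pair. It reasoned that the double bonds of the frame would rearrange to make up for them. The forecaster argued that such a transfer of two hydrogens should be demanding, because two strong bonds to hydrogen would be largely given up before the new hydrogen-hydrogen bond could pay much back. It mistakenly thought that the small ring would force the two hydrogens into close contact, whereas the reactant's ring in fact holds them apart. The forecaster judged the driving force to be poor, and it expected the new imine to be worth less than the amide it replaces. The methyl group was thought to help the developing double bond a little. The forecaster concluded that the barrier should be high. For the geometry, it expected the bond from carbon to hydrogen to be stretched but not broken, and it expected the two hydrogens to stand close to each other. The forecaster inferred that breaking and making would be roughly balanced, so it guessed a central transition state.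

Now read the labelled reaction yourself: `C[C@@H:3]1C(=O)[NH:6][CH:9]=[CH:7]1>>C[C:3]1=[CH:7][CH:9]=[N:6]C1=O.[H][H]`. C3 carries the methyl group and H3, and N6 carries H6. Between reactant and products C3-H3 breaks, N6-H6 breaks, and H3-H6 forms. In the drawing C3-C7 rises to a double bond, C7-C9 drops to a single bond, and C9-N6 rises to a double bond. The reacting atoms form a ring of five atoms at the transition state.

The data set of Grambow, Pattanaik and Green reports no path followed down from this saddle point; it checked that the motion of the imaginary mode fits the bonds that change. The saddle point and the energies at B97-D3/def2-mSVP are the set's: electronic energies in the gas phase, each side as the set optimised it, the molecules of a side together as one complex. Ours, at B3LYP-D3(BJ)/def2-SVP on the set's geometries, are the bond orders (Wiberg, IAO basis), the IAO charges and any energy named at that level.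

Take the bond from carbon to hydrogen as the opening question. The optimised structures show C3-H3 measuring 1.10 Å in the reactant and C3-H3 measuring 1.50 Å at the transition state. On this stretch: the forecast of 1.42 Å for C3-H3 is 0.08 Å shorter than the calculated value and counts as a hit. The nitrogen side can be set next to it, with N6-H6 measuring 1.01 Å in the reactant and N6-H6 measuring 1.46 Å at the transition state. Then the new bond between the two hydrogens. The saddle point has H3-H6 measuring 1.04 Å, to be set beside H3-H6 measuring 0.75 Å in the products' complex. The blind forecast of 0.98 Å for H3-H6 at the transition state is 0.06 Å shorter than the calculated value and counts as a hit.

The ring frame is worth a look as well. In the computed bond orders one finds a bond order of 1.35 for C3-C7, a bond order of 1.46 for C7-C9 and a bond order of 1.39 for C9-N6. The charges on the two hydrogens can be read in pairs: H3 carries 0.15 e on H3 in the reactant and 0.02 e on H3 at the transition state. H6 carries 0.28 e on H6 in the reactant and 0.11 e on H6 at the transition state.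

How far has each bond come? For the two breaking bonds, C3-H3 has made 53% of its change in bond order, and N6-H6 has made 54% of its change in bond order. At the transition state, N6-H6 and C3-H3 are about equally far along. For the forming bond, H3-H6 has made 40% of its change in bond order at the transition state. As an overall figure, on average the three forming and breaking bonds stand at 49% of their change in bond order. As to where the saddle point stands between the two sides, the blind forecast that the transition state would be central holds: the saddle point is central.

That leaves the energies. The calculation finds a reaction energy that comes to 38.3 kcal/mol. For the way back there is a reverse barrier of 40.3 kcal/mol above the products' complex. In the forward direction the climb comes out as a barrier of 78.6 kcal/mol above the reactant. On that height, the blind forecast of 60.0 kcal/mol for the barrier lies 18.6 kcal/mol under the calculated value.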